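`C/[N+:3]([O-:8])=[CH:7]/c1cccc(Cl)c1.FC(F)(F)OC[C:2]#[CH:5]`

Notes to self on this step. Reading the left side: N3 carries a methyl group and O8, with a formal plus on N3 and a formal minus on O8. N3 is double-bonded to C7, and C7 bears one hydrogen and a chlorophenyl ring with the chlorine in the meta position. The other partner is a terminal alkyne: C5 has its hydrogen, and C2 carries a methylene group that leads through an oxygen to a trifluoromethyl group. So C2 has that chain attached to it, and C5 has its hydrogen alone.

The reaction as drawn: `C/[N+:3]([O-:8])=[CH:7]/c1cccc(Cl)c1.FC(F)(F)OC[C:2]#[CH:5]>>C[N:3]1[O:8][C:2](COC(F)(F)F)=[CH:5][C@H:7]1c1cccc(Cl)c1`.

The step drawn here, read from left to right, is a 1,3-dipolar cycloaddition of a nitrone to an alkyne.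

Bonds to track, read off the two sides. C7-C5 forms, joining the carbon with the chlorophenyl ring to the terminal alkyne carbon. O8-C2 forms, joining the oxygen to the carbon with the methylene group. C7-N3 drops to a single bond. C5-C2 drops to a double bond. The drawn product has a five-membered ring containing a nitrogen next to an oxygen. N3 and O8 have formal charges on the left side and none on the right. On the right, C7 is a ring carbon with its hydrogen and the chlorophenyl ring, drawn as a single stereocentre, and the methyl group is still on N3.

Now the conventions for everything below. Here the level is B3LYP-D3(BJ)/def2-SVP in the gas phase, energies are told in electronic energy and a barrier is measured from the complex of the two partners, save where something else is named. Bond orders are Wiberg bond orders in the IAO basis and charges are IAO charges.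

Look at C7-C5 and O8-C2: at 4% of the stretch of the path in which the bonds change, the electronic energy at B3LYP-D3(BJ)/def2-SVP in the gas phase is 8.1 kcal/mol above the complex of the two partners, with C7-C5 at 2.62 Å (bond order 0.06), O8-C2 at 2.46 Å (0.07).

Where on the way does the transition state lie? The transition state is reached at 42% of the stretch of the path in which the bonds change. How high does it stand? The calculation assigns it a barrier of 16.7 kcal/mol above the complex of the two partners, in electronic energy at B3LYP-D3(BJ)/def2-SVP in the gas phase. Beside that stands a barrier of 18.8 kcal/mol above the complex of the two partners, in electronic energy at ωB97M-V/def2-TZVP//B3LYP-D3(BJ)/def2-SVP in the gas phase. How far have the two forming bonds come there, counted in bond order? The two forming bonds have made 33% of their change in bond order at the transition state, on average: by that measure (under 40% early, over 60% late) it is early; where it lies on the way, in per cent of the stretch, is another measure. The path runs in one stage.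

C7-C5 and O8-C2 once more: at 74% of the stretch of the path in which the bonds change, the electronic energy at B3LYP-D3(BJ)/def2-SVP in the gas phase is 0.8 kcal/mol below the complex of the two partners, with C7-C5 at 1.76 Å (bond order 0.80), O8-C2 at 1.77 Å (0.71). The path goes on beyond the point at 74% of that stretch: the energy there is still 36.5 kcal/mol above the minimum at the product end of the path. The step has a reaction energy that comes to -37.3 kcal/mol between the minima at the two ends of the path, in electronic energy at B3LYP-D3(BJ)/def2-SVP in the gas phase.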